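`NC(=O)c1c[cH:10][cH:5][cH:7][c:1]1[O:2][CH2:11][CH:9]=[CH2:8]`

Look with me, class, at what sits around the reacting atoms. C1 belongs to a benzene ring and carries the ether oxygen O2. One neighbour of C1 on the ring carries the carboxamide group, and the other neighbour, C7, carries a hydrogen. An allyl chain runs out from O2: the methylene C11, then C9, then the terminal methylene C8, with a double bond between C9 and C8. Here is the reaction as drawn: `NC(=O)c1c[cH:10][cH:5][cH:7][c:1]1[O:2][CH2:11][CH:9]=[CH2:8]>>NC(=O)C1=C[CH:10]=[CH:5][C@@H:7]([CH2:8][CH:9]=[CH2:11])[C:1]1=[O:2]`.

What has changed between the two sides? The allyl chain has left the oxygen and now hangs on C7, and it hangs by its other end. That is a Claisen rearrangement. So which bonds do you mark? The new bond C7-C8 forms, and O2-C11 breaks. What becomes of the oxygen? C1-O2 rises to a double bond, which makes C1 a ketone carbon. In the chain, C11-C9 rises to a double bond and C9-C8 drops to a single bond, and C11 is now the terminal methylene. In the six-membered ring, C7-C1 drops to a single bond, C7-C5 drops to a single bond, and C5-C10 rises to a double bond. The benzene ring is gone, and a cyclohexadienone stands in its place. Does C7 lose its hydrogen in this step? No: C7 keeps it and is a stereocentre in the product. The carboxamide group stays where it was, next to C1.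

How do these atoms meet? At the saddle point six of the eight labelled atoms, C7, C1, O2, C11, C9 and C8, form a ring, and its shape is a boat. C7-C5 and C5-C10 lie outside that ring. How high is that saddle point?

Energies are electronic, at B3LYP-D3(BJ)/def2-SVP; the barrier is counted from the minimum at the reactant end of the path; each number in a solvent rests on single points at the gas-phase geometries and is set against the gas phase; 0.5 kcal/mol or less counts as about the same. For this step the calculation finds a barrier of 32.0 kcal/mol in the gas phase. In the conductor-like model acetonitrile lowers the barrier by 1.1 kcal/mol and toluene lowers it by 0.6 kcal/mol. In SMD acetonitrile lowers the barrier by 0.7 kcal/mol and toluene lowers it by 0.4 kcal/mol: the second counts as about the same as in the gas phase. For each solvent the two continuum models, the conductor-like one and SMD, give barriers within 0.5 kcal/mol of each other. By charge is meant the IAO charge. The labelled atoms are, as drawn, the ring carbons C1, C7, C5 and C10, the oxygen O2 and the three chain carbons C11, C9 and C8, and the bonds that change at them are C7-C8, O2-C11, C1-O2, C11-C9, C7-C1, C9-C8, C7-C5 and C5-C10. The labelled atoms bear 0.19 e more charge, whatever its sign, at the transition state than at the reactant end of the path. In every 100 steps computed alike whose labelled atoms bear over 0.10 e more charge, signs aside, at the transition state, acetonitrile in the conductor-like model lowers the barrier in 64, raises it in 16 and leaves it about the same in 20: this step belongs to the 64 with the lower barrier; in SMD acetonitrile lowers this step's barrier.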